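`C/[N:8]=[CH:3]\C.N/[CH:7]=[CH:5]/O`

Which bonds are to be made, and which double bonds are to be given up, among C3, C5, C7 and N8 in `C/[N:8]=[CH:3]\C.N/[CH:7]=[CH:5]/O>>C[N:8]1[CH:3](C)[CH:5](O)[CH:7]1N`? The class of this step gathers steps that start from two molecules, drawn from a public data set and recomputed alike, in each of which, as here, a carbon-carbon bond forms, a carbon-nitrogen bond forms, a carbon-carbon double bond becomes a single bond and a carbon-nitrogen double bond becomes a single bond. Membership goes by the changing bonds and by which of them share an atom, not by what else the molecules bear; the largest member has 10 non-hydrogen atoms.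

What are the two molecules? `C/[CH:3]=[N:8]\C` is an imine: C3 carries a methyl group and a hydrogen and is double-bonded to N8, which carries a methyl group. `N/[CH:7]=[CH:5]/O` is an alkene: C7 carries an amino group and a hydrogen, and C5, its double-bond partner, carries a hydroxyl group and a hydrogen. Both molecules are neutral as drawn.

Which atoms meet? C3 of the imine pairs with C5 of the alkene, and N8 pairs with C7. C3-C5 forms and N8-C7 forms. C5-C7 drops to a single bond, and C3-N8 drops to a single bond. The two molecules add with no atom lost. At the saddle point, the reacting atoms form a ring of four atoms.

What is new in `C[CH:3]1[CH:5](O)[CH:7](N)[N:8]1C`? It has a four-membered ring of N8, C3, C5 and C7. The hydroxyl-bearing C5 stands between C3, with its methyl group, and C7, with its amino group, while N8 bears its methyl group and links C3 to C7.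

Barriers from the separated molecules, in electronic energy, in the gas phase, on geometries optimised at B3LYP-D3(BJ)/def2-SVP. 52.9 kcal/mol at M06-2X/def2-TZVP, 51.8 kcal/mol at ωB97M-V/def2-TZVP: this step's barrier moves by -1.1 kcal/mol between the two. Its class, 85 steps computed alike, has a median of -1.0 kcal/mol for that change, with eight of ten from -2.0 kcal/mol to -0.4 kcal/mol: this step lies inside that span. The barrier at ωB97M-V/def2-TZVP of a next step computed alike is estimated by its barrier at M06-2X/def2-TZVP with the class's median added, give or take 1.0 kcal/mol: eight of ten or more of the counted steps lay inside. If nothing is added, this step's barrier at M06-2X/def2-TZVP is 1.1 kcal/mol off the one at ωB97M-V/def2-TZVP; the class's median added gives a sum of 51.9 kcal/mol, 0.1 kcal/mol away: within the allowance. The 85 steps counted include this step.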